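`O=Cc1n[cH:1][cH:2]o1` is the starting structure of the first reaction, and `C[CH:3]1O[C:5](N)=[CH:9][C:6]1=[O:10]` is the starting structure of the second reaction. Notes to self on what each one is, read straight off the drawings.

The first reaction's starting molecule is a five-membered ring with one oxygen and one nitrogen in it. The ring carbon bonded to both the nitrogen and the oxygen bears a formyl group. The other two ring carbons are the labelled ones. C1 is bonded to the ring nitrogen and carries H1. C2 is bonded to the ring oxygen and carries a hydrogen of its own, which has no label. Bonds to hydrogen: one on the formyl carbon, one on C1, one on C2, three overall.

The whole change is `O=Cc1n[cH:1][cH:2]o1>>[O-]C=C1[N+]#[C:1][CH2:2]O1`. C1-H1 breaks and C2-H1 forms: a hydrogen goes from one ring carbon to the ring carbon next to it. C1-C2 drops to a single bond. At the end C2 is a methylene carbon with two hydrogens, still bonded to the ring oxygen, and C1 carries no hydrogen. C1 is drawn with a triple bond to the nitrogen, which bears a formal positive charge. The former formyl carbon is now joined to the ring by a double bond, and its oxygen, now singly bonded to it, bears a formal negative charge. The ring is still five-membered and no atom leaves. At the saddle point C1, C2 and H1 form a ring of three atoms.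

The second reaction's starting molecule is a five-membered ring too, with one oxygen and four carbons in it. Going round from the ring oxygen: C3, which bears a methyl group and one hydrogen; C6, the ketone carbon, with O10 double-bonded to it; C9, with one hydrogen; C5, which bears an amino group and is bonded back to the ring oxygen. C5 and C9 are drawn with a double bond between them. Bonds to hydrogen: three in the methyl group, one on C3, two in the amino group, one on C9, seven overall.

The whole change is `C[CH:3]1O[C:5](N)=[CH:9][C:6]1=[O:10]>>C[CH:3]1O[C:5]1(N)[CH:9]=[C:6]=[O:10]`. C3-C6 breaks and C3-C5 forms. C3 keeps its bond to the ring oxygen and C5 keeps its own, and with the new bond these atoms close a ring. That new ring has three members, two carbons and the oxygen. C5-C9 drops to a single bond and C6-C9 rises to a double bond. C6 keeps its double bond to O10, and what hangs on C5 at the end is a chain of C9, C6 and O10 with two double bonds in a row, a ketene group. The methyl group is still on C3 and the amino group still on C5. At the saddle point C3, C5, C9 and C6 form a ring of four atoms, and O10 lies outside it.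

Side by side: both start from a five-membered ring with an oxygen in it and a carbonyl group, hanging on the ring in the first reaction and built into the ring in the second reaction. Both keep every atom. The first reaction keeps its ring and ends with two formal charges drawn; the second reaction trades its ring for a three-membered one and ends with no formal charge drawn. Nitrogen is a ring atom in the first reaction and an amino substituent in the second reaction. The atom that changes partners is a hydrogen in the first reaction and a carbon in the second reaction.

Sorted by what goes in, what comes out and which atoms take part, one or more of the bonds that form or break in the first reaction end at a hydrogen atom, in the second reaction none does; both start from one molecule and end as one.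

All barriers here stand at ωB97M-V/def2-TZVP on geometries from B3LYP-D3(BJ)/def2-SVP in the gas phase; each barrier is counted from the minimum at the reactant end of the path. Zero-point and thermal terms come from a frequency calculation at B3LYP-D3(BJ)/def2-SVP, at 298.15 K. The barrier of the first reaction, kind by kind, in kcal/mol: 78.9 (electronic energy), 75.1 (with zero-point energy), 75.2 (enthalpy), 75.0 (free energy, harmonic, 1 atm), 75.0 (free energy, low modes after Grimme, 1 M). The barrier of the second reaction, kind by kind, in kcal/mol: 76.4 (electronic energy), 73.7 (with zero-point energy), 73.7 (enthalpy), 73.8 (free energy, harmonic, 1 atm), 73.8 (free energy, low modes after Grimme, 1 M). A move of the standard state from 1 atm to 1 M changes neither free-energy barrier: one species goes in and one saddle point comes out in each reaction. What is left of the last step once the standard state is set aside, 0.0 in the first reaction and 0.0 kcal/mol in the second, is the low modes' treatment after Grimme.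

With the hydrogen shift set beside the ring contraction, in electronic energy the first reaction's barrier is the higher by 2.5 kcal/mol, in free energy (low modes after Grimme, 1 M) by 1.2 kcal/mol: the gap has shrunk by 1.3 kcal/mol. Hydrogen shift and carbon shift again: adding zero-point energy moves the first reaction's barrier by -3.8 and the second reaction's by -2.7 kcal/mol: the first reaction's step is the lower by 1.1 kcal/mol. Back to the bonds to hydrogen counted off the two starting structures: the first reaction has three modes above 2,500 cm-1 in the reactant and two at the saddle point; the second has seven and seven; in both the first count equals the number of bonds to hydrogen atoms. C1-H1 is the bond to hydrogen that breaks, and the modes above 2,500 cm-1 move the first reaction's barrier by -4.7 and the second's by -0.3 kcal/mol: the first reaction's part is the lower by 4.4 kcal/mol; all other modes together move the first's by +0.9 and the second's by -2.4 kcal/mol. Among pairs built like a hydrogen shift beside a carbon shift, the zero-point step is the lower where a hydrogen is among the atoms whose bonds form or break, as in 79 of 100 pairs of this kind. The modes above 2,500 cm-1 are the stretches of the bonds to hydrogen; in the first reaction the hydrogen whose bond breaks has no such stretch at the saddle point, and that stretch's zero-point energy comes off the barrier. Placed among the hydrogen shifts from carbon to carbon, -3.8 kcal/mol is the first reaction's zero-point step; the 830 reactions from one molecule, where a hydrogen goes from carbon to carbon, have a median of -3.7, with the first tenth at -5.2 and the last at -2.7 kcal/mol: it lies between the two tenths. Ring contraction through four atoms, set among its own family: the second reaction's zero-point step, -2.7 kcal/mol, lies between the first and the last tenth of the 2,894 reactions from one molecule with no hydrogen among the atoms whose bonds form or break, whose changing bonds close a ring of four: median -1.9, first and last tenth -3.3 and -0.8 kcal/mol.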